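Student: What happens, bond by bond, when these two molecules react, and how high is the barrier?

Tutor: Good question, and the drawing is the place to begin: `C/[CH:4]=[N+:5](/C)[O-:7].C[CH:6]=[S:1]>>C[C@H:4]1[N:5](C)[O:7][C@H:6](C)[S:1]1`. Look at what sits on the reacting atoms. In `C/[CH:4]=[N+:5](/C)[O-:7]`, C4 carries a methyl group and one hydrogen and is double-bonded to N5. N5 carries a methyl group of its own and a formal positive charge, and O7, bonded to N5, carries a formal negative charge. In `C[CH:6]=[S:1]`, C6 carries a methyl group and one hydrogen and is double-bonded to S1, and S1 has no other neighbour.

As drawn, from left to right, this step is a 1,3-dipolar cycloaddition of a nitrone to a thiocarbonyl group.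

The product, `C[C@@H:4]1[S:1][C@@H:6](C)[O:7][N:5]1C`, is a ring of five atoms: one sulfur, one oxygen, one nitrogen and two carbons. Now read the two sides of the drawing against each other. C4-S1 is a new bond, and O7-C6 is a new bond. C4-N5 drops to a single bond, and S1-C6 drops to a single bond. N5 and O7 stay bonded to each other, and no formal charge remains in the ring as drawn. C4 and C6 each end up with four different neighbours. The transition state here has the endo shape: the methyl group on C6 points to the side of N5.

Now to the path itself. For all that comes, energies are given in electronic energy at B3LYP-D3(BJ)/def2-SVP in the gas phase, unless something else is named, and a barrier is counted from the complex of the two partners. For the bonds, bond orders are Wiberg bond orders in the IAO basis.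

Take the pairs C4 with S1 and O7 with C6. How far apart do they stand, and what is the energy, at a point on the path?

26% into the stretch of the path in which the bonds change, the electronic energy at B3LYP-D3(BJ)/def2-SVP in the gas phase stands at 2.7 kcal/mol above the complex of the two partners; C4-S1 is 2.78 Å long (bond order 0.14), O7-C6 is 2.21 Å long (0.23).

Where does the transition state lie? The transition state lies at 44% of the stretch of the path in which the bonds change.

How high does it stand? The calculation gives a 3.9 kcal/mol barrier in electronic energy above the complex of the two partners at B3LYP-D3(BJ)/def2-SVP in the gas phase. Right beside it stands a 5.2 kcal/mol barrier in electronic energy above the complex of the two partners at ωB97M-V/def2-TZVP//B3LYP-D3(BJ)/def2-SVP in the gas phase.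

How far have the bond changes come at that saddle point? Judged by how far the bond changes have come at the transition state, 33% on average (under 40% early, over 60% late), the transition state is early; the per cent of the stretch says where it lies on the way, which is another measure. The path has a single stage.

Beyond the transition state, how long are C4-S1 and O7-C6, and what orders do they carry? 77% into the stretch of the path in which the bonds change, the electronic energy at B3LYP-D3(BJ)/def2-SVP in the gas phase stands at 4.8 kcal/mol below the complex of the two partners; C4-S1 is 2.29 Å long (bond order 0.64), O7-C6 is 1.57 Å long (0.81). At 77% of that stretch the path is not yet at its end: the energy there lies 11.7 kcal/mol above the minimum at the product end of the path. The step comes out with a reaction energy of -16.5 kcal/mol in electronic energy between the minima at the two ends of the path at B3LYP-D3(BJ)/def2-SVP in the gas phase.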